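Two bonds have to be made in `C[C:7](C)=[N+:8]=[N-:3].CCC/[CH:9]=[CH:4]\C>>CCC[C@H:9]1[C:7](C)(C)[N:8]=[N:3][C@H:4]1C`: C7-C9 and N3-C4. No bond has to be broken outright. C7-N8 drops to a single bond, and C9-C4 drops to a single bond. The step drawn here, read from left to right, is a 1,3-dipolar cycloaddition of a diazo compound to an alkene.

On the left stands the diazo compound. C7 carries two methyl groups and a double bond to N8, N8 carries the positive formal charge, and N3, at the end of the chain, carries the negative one. Beside it stands the alkene, whose C9 bears a propyl group and whose C4 bears a methyl group. C9 and C4 each carry one hydrogen on both sides of the arrow.

On the right stands a ring of five atoms. It runs C7, N8, N3, C4, C9 and back to C7. The new bond from C7 goes to C9, the carbon with the propyl group, and the new bond from N3 goes to C4, the carbon with the methyl group. N8 and N3 are joined by a double bond as drawn, and their formal charges are gone.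

For the path, energies are given in electronic energy at B3LYP-D3(BJ)/def2-SVP in the gas phase and a barrier is counted from the complex of the two partners, unless something else is named. Alongside that, bond orders are Wiberg bond orders in the IAO basis and charges are IAO charges.

How far do C7 and C9, and N3 and C4, stand apart at the first point to look at? The point at 2% of the stretch of the path in which the bonds change has an electronic energy at B3LYP-D3(BJ)/def2-SVP in the gas phase of 7.6 kcal/mol above the complex of the two partners, with 2.70 Å for C7-C9 (bond order 0.06), 2.61 Å for N3-C4 (0.06).

Where does the transition state lie? The transition state is reached at 39% of the stretch of the path in which the bonds change. The step has a barrier that comes to 16.1 kcal/mol above the complex of the two partners, in electronic energy at B3LYP-D3(BJ)/def2-SVP in the gas phase. Beside it stands a barrier that comes to 18.0 kcal/mol above the complex of the two partners, in electronic energy at ωB97M-V/def2-TZVP//B3LYP-D3(BJ)/def2-SVP in the gas phase.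

How far have C7-C9 and N3-C4 come at that saddle point? The two forming bonds have made 33% of their change in bond order at the transition state, on average: by that measure (under 40% early, over 60% late) it is early; where it lies on the way, in per cent of the stretch, is another measure.

Which of the two is further along there? At the transition state, C7-C9 and N3-C4 are about equally far along.

Do C7-C9 and N3-C4 change together or one after the other? Along the path C7-C9 and N3-C4 change together. C7-C9 is half changed at 50% of the stretch of the path in which the bonds change, and N3-C4 is half changed at 53% of that stretch. The path has a single stage.

What stands between C7 and C9, and between N3 and C4, at the next point? The point at 51% of the stretch of the path in which the bonds change has an electronic energy at B3LYP-D3(BJ)/def2-SVP in the gas phase of 14.1 kcal/mol above the complex of the two partners, with 2.16 Å for C7-C9 (bond order 0.50), 2.13 Å for N3-C4 (0.46). At 51% of that stretch the path is not yet at its end: the energy there lies 44.0 kcal/mol above the minimum at the product end of the path. The step carries a reaction energy of -29.9 kcal/mol between the minima at the two ends of the path, in electronic energy at B3LYP-D3(BJ)/def2-SVP in the gas phase. This step's reaction energy is better taken from ωB97M-V/def2-TZVP, which on the same geometries gives -38.9 kcal/mol.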